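Which bonds have to be made and broken when these two molecules react, `C/[N:8]=[N+:2](\C)[N-:4]c1ccccc1F.Br[C:5]#[CH:3]>>C[N:8]1[N:2](C)[N:4](c2ccccc2F)[CH:3]=[C:5]1Br`?

N8-C5 and N4-C3 are the two bonds to be made, and as drawn, no bond between the reacting atoms breaks outright.

The step drawn here, read from left to right, is a 1,3-dipolar cycloaddition of an azimine to an alkyne.

Take the azimine, `C/[N:8]=[N+:2](\C)[N-:4]c1ccccc1F`, whose three nitrogens form an open chain running N8, N2, N4. N8 carries a methyl group and is joined to N2 by a double bond. N2, the middle nitrogen, carries a second methyl group and the formal positive charge, and a single bond joins it to N4. N4 carries the formal negative charge and a fluorophenyl ring, with the fluorine on the ring carbon adjacent to the one bound to N4.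

The alkyne, `[CH:3]#[C:5]Br`, has just two carbons, joined by the triple bond C5-C3. C5 bears a bromine and C3 bears a hydrogen.

The two ends of the nitrogen chain now meet the two alkyne carbons. The methyl-bearing end, N8, is joined to the bromine-bearing carbon, C5, and N8-C5 forms. The aryl-bearing end, N4, is joined to the hydrogen-bearing carbon, C3, and N4-C3 forms. N8-N2 drops to a single bond, and C5-C3 drops from a triple to a double bond. At the saddle point, the reacting atoms N8, N2, N4, C3 and C5 form a ring of five atoms.

The product, `CN1C(Br)=CN(c2ccccc2F)N1C`, contains a new five-membered ring of three nitrogens and two carbons, with a double bond between its carbons. The drawn product has no formal charges, and every substituent stays on its original atom.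

B3LYP-D3(BJ)/def2-SVP, gas phase, for energies, geometries and harmonic frequencies alike; in this class two molecules meet at the saddle point, and both barriers count from the separated molecules.

Added here is the change in zero-point energy, the energy that a molecule's vibrations keep even at absolute zero.

9.7 kcal/mol in electronic energy, 10.3 kcal/mol with zero-point energy: a correction of +0.6 kcal/mol.

Four in five of 338 counted reactions of the class show a correction from +0.7 kcal/mol to +1.3 kcal/mol, median +1.0 kcal/mol.

Among these reactions a correction of +1.0 kcal/mol brought the electronic barrier to the one with zero-point energy, within a margin of 0.3 kcal/mol, in at least four cases in five.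

9.7 kcal/mol plus 1.0 kcal/mol makes 10.7 kcal/mol; computed: 10.3 kcal/mol; the gap, 0.4 kcal/mol, lies outside the margin.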